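Start at the reactant end of the path, where no bond has yet begun to change. The reaction as drawn is `C/[N:5]=[C:9](\C)[O:6][c:2]1cccc(-c2ccoc2)c1>>C[N:5]([C:9](C)=[O:6])[c:2]1cccc(-c2ccoc2)c1`. The step drawn here, read from left to right, is a Chapman rearrangement.

The molecule on the left is an aryl imidate. Its reacting part is a row of four atoms: N5, C9, O6 and C2. N5 is joined to C9 by a double bond, C9 to O6 by a single bond, and O6 to C2 by a single bond. N5 carries a methyl group, and C9 carries a methyl group as well. C2 is a carbon of a benzene ring, and it bears no hydrogen. Both ring neighbours of C2 bear hydrogen, so the two ortho positions are free of substituents.

The benzene ring has one further substituent, a furan ring, meta to C2. A single ring carbon stands between C2 and the carbon that bears the furan. The furan is a five-membered ring with one oxygen, and it is attached through the carbon once removed from that oxygen. This oxygen is a different atom from O6 and takes no part in the bonds that change.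

The molecule on the right is a tertiary amide with the same atoms, so the two structures are isomers, and neither carries a formal charge. N5 now holds three carbon groups: its methyl group, the aryl ring through C2, and C9. C9 keeps its methyl group and is now the carbonyl carbon, with O6 as the carbonyl oxygen.

Four bonds are involved. The new bond C2-N5 forms. C2-O6 breaks. O6-C9 rises to a double bond. C9-N5 drops to a single bond. The aryl group has therefore moved from oxygen to nitrogen, and both methyl groups stay on the atoms that held them on the left. The benzene and furan rings come through as drawn, with the furan still on its meta carbon.

Where on the path between the imidate and the amide does the saddle point lie?

A bond's progress is the share made of its change in Wiberg bond order from end to end of the path; the energies, electronic, in the gas phase, at B3LYP-D3(BJ)/def2-SVP, count from the minimum at the reactant end of the path.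

The barrier comes to 40.5 kcal/mol, the reaction energy to -19.3 kcal/mol.

At the saddle point C2-N5 measures 1.82 Å (bond order 0.51) and C2-O6 measures 1.70 Å (bond order 0.57).

There the two forming and breaking bonds have come 45% of their way on the mean; in its class, 111 steps computed alike, the median is 46% and eight of ten lie between 45% and 47%: this step lies at the lower edge of that span, within a point of its end.

Cut in two at their median reaction energy, -18.7 kcal/mol, these steps stand so: the more downhill half has its saddle points at a median of 46%, the other half at 46%: within a point of each other: in this class the two halves do not part; this step is of the more downhill half.

Three classes, computed alike and ordered by their median reaction energies, each with that median and, behind it, the median of how far the bonds have come at its saddle points: 44 steps of the kind a ring closure of an N-acyl nitrile imine to a 1,3,4-oxadiazole: -31.9 kcal/mol, 16%; this step's own class, 111 steps: -18.7 kcal/mol, 46%; 509 steps of the kind a Cope rearrangement: -2.0 kcal/mol, 49%.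

Within one point of the median of this step's class: there lie eight of ten or more of its steps, and so much a next step of the class has to allow for. At the more reliable ωB97M-V/def2-TZVP the median reaction energy for the ring closure of an N-acyl nitrile imine to a 1,3,4-oxadiazole would be about -41 kcal/mol in place of -31.9 kcal/mol.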